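`CC[CH:6]=[O:2].C=[C:8]([NH2:3])[CH2:7]C`

Start with what sits at the reacting atoms, as you can read it off the drawing: in the aldehyde, C6 carries an ethyl group, a hydrogen and the carbonyl oxygen O2; in its partner, C8 carries a methylene end through a double bond, the amino group of N3, and C7, the methylene of an ethyl group. The step you are looking at is `CC[CH:6]=[O:2].C=[C:8]([NH2:3])[CH2:7]C>>CC[CH:6]([OH:2])[CH2:7]C.C=[C:8]=[NH:3]`. The steps classed with this one are steps that start from two molecules, taken from a public data set and computed anew; they share one pattern of bonds with it: a carbon-carbon bond forms, a hydrogen-oxygen bond forms, a carbon-carbon bond breaks, a hydrogen-nitrogen bond breaks, a carbon-nitrogen single bond becomes a double bond and a carbon-oxygen double bond becomes a single bond. In the steps of one class the same bonds change and the same ones share an atom; the members have at most 10 non-hydrogen atoms.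

Which bonds are these in your molecules? On the carbon side, C8-C7 breaks and C7-C6 is the new bond, so the ethyl group of the partner changes carbon. On the heteroatom side, N3-H3 breaks and H3-O2 forms: H3, one of the two hydrogens on N3, ends up on the carbonyl oxygen. C6-O2 drops to a single bond, and C8-N3 rises to a double bond. What do these changes link? At the saddle point the reacting atoms form a ring of six atoms: C6, O2, H3, N3, C8 and C7. And what comes out? A secondary alcohol, in which C6 now bears a hydroxyl group and two ethyl groups, and a ketenimine, in which C8 has double bonds to its methylene end and to N3.

Counted from the separated molecules: electronic energies, gas phase, geometries from B3LYP-D3(BJ)/def2-SVP throughout. Between B3LYP/def2-SVP and B3LYP-D3(BJ)/def2-SVP this step's barrier moves by -8.6 kcal/mol: from 89.4 kcal/mol to 80.8 kcal/mol. Among the 98 steps of its class computed alike the median move is -7.1 kcal/mol; between -8.4 kcal/mol and -5.4 kcal/mol lie eight of ten: this step lies under the lower end of that span. For a next step of this class computed alike, add the class's median to its barrier at B3LYP/def2-SVP and allow 1.7 kcal/mol either way for the barrier at B3LYP-D3(BJ)/def2-SVP: eight of ten or more of the counted steps lay inside. This step's own barriers, 89.4 kcal/mol at B3LYP/def2-SVP and 80.8 kcal/mol at B3LYP-D3(BJ)/def2-SVP, differ by 8.6 kcal/mol; adding the median gives 82.3 kcal/mol and leaves 1.5 kcal/mol: within the allowance; the allowance is the greater distance from the median to an end of the span, so a step past the end nearer the median may still lie within it. This step belongs to the 98 steps counted.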